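Notes to self, bonds to make and break, labels as in `[BH3-:9][NH3+:1].C/[N:5]=[CH:7]/c1cccc(C#N)c1>>[BH2:9][NH2:1].C[NH:5][CH2:7]c1cccc(C#N)c1`: H1-N5 and H9-C7 form, H1-N1 and B9-H9 break. The step drawn here, read from left to right, is a transfer of two hydrogens from an amine borane to an imine. On the left, the amine borane is one boron and one nitrogen joined by a single bond, B9 with three hydrogens and a formal negative charge, N1 with three hydrogens and a formal positive charge. H1 is one of the hydrogens on N1, and H9 is one of those on B9. The other molecule on the left, the imine, has a double bond between C7 and N5. N5 carries a methyl group. C7 carries one hydrogen and a benzene ring, and that ring has a cyano group meta to C7. On the right, C7-N5 drops to a single bond and the imine has become a secondary amine: N5 holds the methyl group, the former H1 and C7, and C7 is a methylene carbon with the former H9, its original hydrogen and the ring. The second product is aminoborane, B9 and N1 joined by a single bond as drawn, two hydrogens on each, both atoms neutral. Reaction energies are differences between the separate, relaxed molecules of the two sides; the geometries come from B3LYP-D3(BJ)/def2-SVP and stay the same at both levels; the energies are electronic, in the gas phase. For this step the calculation gives a reaction energy of -27.1 kcal/mol at M06-2X/def2-TZVP and of -26.2 kcal/mol at ωB97M-V/def2-TZVP: the reaction energy shifts by +0.9 kcal/mol. For this class (127 counted steps), the shift has a median of +1.2 kcal/mol, eight of ten from +0.8 kcal/mol to +1.6 kcal/mol; this step, one of those counted, lies inside that span. On a further step of the class, the class's rule gives that step's reaction energy at ωB97M-V/def2-TZVP as the one at M06-2X/def2-TZVP plus 1.2 kcal/mol, allowing 0.4 kcal/mol, that span's farthest reach from its median; the margin is on the shift between the two levels alone, not on how accurate either level is. This step by the rule: -27.1 kcal/mol plus 1.2 kcal/mol comes to -25.9 kcal/mol, against -26.2 kcal/mol at ωB97M-V/def2-TZVP, a gap of 0.3 kcal/mol, inside the margin.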